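`[CH2:5]=[O+:6][O-:7].FC(F)(F)C(F)(F)[CH:2]=[CH2:4]`

A pentafluoroethyl group and one hydrogen on C2, two hydrogens on C4, two hydrogens on C5: that is what sits on the reacting carbons in `[CH2:5]=[O+:6][O-:7].FC(F)(F)C(F)(F)[CH:2]=[CH2:4]>>FC(F)(F)C(F)(F)[C@@H:2]1[O:7][O:6][CH2:5][CH2:4]1`.

The step drawn here, read from left to right, is a 1,3-dipolar cycloaddition of a carbonyl oxide to an alkene.

On the left stand two molecules. The carbonyl oxide `[CH2:5]=[O+:6][O-:7]` is a three-atom chain C5, O6, O7, with a double bond from C5 to O6, a positive formal charge on O6 and a negative one on O7. The alkene `[CH2:4]=[CH:2]C(F)(F)C(F)(F)F` has its double bond between C2 and C4. On the right stands one molecule, `FC(F)(F)C(F)(F)[C@H:2]1[CH2:4][CH2:5][O:6][O:7]1`, a saturated five-membered ring of three carbons and two neighbouring oxygens, running C2, O7, O6, C5, C4 and back to C2. Two bonds form: C5-C4 joins the methylene carbon of the carbonyl oxide to the unsubstituted alkene end, and O7-C2 joins the negatively charged oxygen to the carbon with the fluorinated group. C5-O6 drops to a single bond, and C4-C2 drops to a single bond. The product carries no formal charges. C2 is now a stereocentre, bonded to O7, C4, hydrogen and the pentafluoroethyl group, and the product is drawn as one enantiomer.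

The energies are electronic, in the gas phase; a reaction energy is the difference between the separate, relaxed molecules of the two sides; one set of geometries, optimised at B3LYP-D3(BJ)/def2-SVP, serves both levels. The reaction energy of this step is -64.1 kcal/mol at B3LYP/def2-SVP, -68.6 kcal/mol at B3LYP-D3(BJ)/def2-SVP; that is a shift of -4.5 kcal/mol. Among the 241 steps counted for this class, the shift has a median of -5.2 kcal/mol, eight of ten from -6.5 kcal/mol to -4.5 kcal/mol; among those counted, this step lies at the upper end of that span. For a further step of this class, take 5.2 kcal/mol off its reaction energy at B3LYP/def2-SVP to estimate the one at B3LYP-D3(BJ)/def2-SVP, with a margin of 1.3 kcal/mol, as far as that span reaches from the median; what the margin covers is the shift's spread among the counted steps, not the error of either level. This step by the rule: -64.1 kcal/mol less 5.2 kcal/mol comes to -69.3 kcal/mol, against -68.6 kcal/mol at B3LYP-D3(BJ)/def2-SVP, 0.7 kcal/mol away, inside the margin.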